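A: What did the forecaster have to go on? Only the drawn structures, the list of bonds that change, and the level and medium of the calculation. It saw no energy, no distance and no charge. The reactant is `C[C:4]1=[C:1](O)C[N:7]=[C:6]1N`, the product `CC1=C(N)N2CC12O`.

B: Read the structures for me.

A: The reactant is a five-membered ring. C1 bears the hydroxyl group, C4 the methyl group, C6 the amino group, and a methylene carbon lies between C1 and N7. In this step C1-N7 forms. The drawn C1-C4 drops to a single bond, C6-C4 rises to a double bond, and C6-N7 drops to a single bond. The product has a three-membered ring of C1, the methylene carbon and N7, fused to a four-membered ring of C1, C4, C6 and N7.

B: And how did the reasoning go from there?

A: The forecaster reasoned that two small fused rings and the loss of conjugation should make the product costly. It expected the push from the amino and hydroxyl groups to help only a little. The forecaster concluded that the transition state should be late and look like the product. The barrier was expected to lie above ordinary pericyclic values. For C1-N7 the forecaster thought of the span between the reactant separation and a normal single bond, and it reasoned that the distance should fall toward the product side of that span.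

B: Then the geometry. Where does the new bond stand at the saddle point?

A: The optimised saddle point, with a single imaginary frequency of 417i cm-1, shows a C1-N7 distance of 1.88 Å at the transition state. On that length, the forecast of 1.90 Å for C1-N7 was 0.02 Å too long, which counts as a hit. For scale, the path ends with a C1-N7 distance of 1.51 Å at the product end of the path.

B: How far has the bonding itself come?

A: A convention is needed here: the charges are IAO charges and the bond orders are of Wiberg's kind, in the IAO basis, at B3LYP-D3(BJ)/def2-SVP. The calculation finds C1-N7 with a bond order of 0.50 at the transition state and C1-C4 with a bond order of 1.01. Beside them stand C6-C4 with a bond order of 1.46 and C6-N7 with a bond order of 1.11. C1-N7 stands at 54% of its change in bond order, and along the path the bonds change in one stage.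

B: What does that say about the position of the saddle point?

A: The blind forecast that the transition state would be late does not hold: the saddle point is central.

B: Do the charges at the two ends of the new bond move?

A: C1 carries 0.21 e on C1 at the reactant end of the path and 0.35 e on C1 at the transition state. N7 carries -0.41 e on N7 at the reactant end of the path and -0.47 e on N7 at the transition state.

B: Now the energies. Under which convention?

A: This one: unless something else is named, an energy here is an electronic energy at ωB97M-V/def2-TZVP on geometries from B3LYP-D3(BJ)/def2-SVP in the gas phase, and a barrier is counted from the minimum at the reactant end of the path. The two ends of the path are separated by a reaction energy in electronic energy between the minima at the two ends of the path at ωB97M-V/def2-TZVP//B3LYP-D3(BJ)/def2-SVP in the gas phase that comes to 56.6 kcal/mol.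

B: And the height of the saddle point?

A: The closure has to pass a 66.8 kcal/mol barrier in electronic energy above the minimum at the reactant end of the path at ωB97M-V/def2-TZVP//B3LYP-D3(BJ)/def2-SVP in the gas phase.

B: How does that compare?

A: For the height, the blind forecast of 55.0 kcal/mol for the barrier in electronic energy above the minimum at the reactant end of the path at ωB97M-V/def2-TZVP//B3LYP-D3(BJ)/def2-SVP in the gas phase was 11.8 kcal/mol too low.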